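In `C=[C:6]([CH:7]=O)[C:4](=O)[O:2]N>>C=[C:6]=[C:4]=O.N[O:2][CH:7]=O`, which bonds change, and how far is the barrier of such a step corrected?

Start with the drawing and the groups at the reacting atoms. In `C=[C:6]([CH:7]=O)[C:4](=O)[O:2]N`, C6 carries a methylene end through a double bond, and its two other neighbours are both carbonyl carbons: C7, a formyl carbon with its hydrogen, and C4, whose carbonyl oxygen stands beside the single-bonded O2. O2 links C4 to an amino group.

The steps classed with this one are steps that start from one molecule, taken from two public data sets and computed anew; they share one pattern of bonds with it: a carbon-oxygen bond forms, a carbon-carbon bond breaks, a carbon-oxygen bond breaks and a carbon-carbon single bond becomes a double bond. The class takes in which changing bonds share an atom and leaves out all else in a structure; in size the members go up to 10 non-hydrogen atoms.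

Now put the labels on those changes. C7-O2 forms, a new bond between the formyl carbon and the oxygen that carries the amino group. C6-C7 breaks, and the formyl group is lost from C6. C4-O2 breaks in the same step. C4-C6 rises to a double bond. At the saddle point, C4, C6, C7 and O2 form a ring of four atoms. One molecule gives two: `C=[C:6]=[C:4]=O`, where the new double bond C4-C6 completes an unbroken chain of double bonds from the methylene end to the carbonyl oxygen, and `N[O:2][CH:7]=O`, where O2 now bears C7 and the amino group.

Measured from the minimum at the reactant end of the path, the two barriers share one level, B3LYP-D3(BJ)/def2-SVP in the gas phase, which also gave geometries and harmonic frequencies; in this class one molecule passes through the saddle point. Zero-point energy is what a molecule's vibrations keep at absolute zero; a barrier takes in its change from starting point to saddle point. With zero-point energy the barrier of this step reads 68.5 kcal/mol, in electronic energy 71.1 kcal/mol: they differ by the correction, -2.6 kcal/mol. In the 325 steps counted for this class the median correction is -3.1 kcal/mol, four in five from -4.3 kcal/mol to -2.0 kcal/mol; this step's correction lies inside that range. The rule to carry over: electronic barrier less 3.1 kcal/mol gives the barrier with zero-point energy, within 1.2 kcal/mol for at least four in five counted steps. Tried on this step: 71.1 kcal/mol with 3.1 kcal/mol taken off comes to 68.0 kcal/mol; the calculation gives 68.5 kcal/mol: 0.5 kcal/mol off, inside the margin.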